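Note to self, keep this one straight. Bonds to sort out, with the reaction as drawn: `CC(C)C[C@:7]1(C)[CH:1]=[CH:6][CH2:9][S:8]1(=O)=O>>CC(C)C/[C:7](C)=[CH:1]\[CH:6]=[CH2:9].O=[S:8]=O`. C7-S8 and C9-S8 break, and S8 leaves with its two oxygens. C7-C1 rises to a double bond, C6-C9 rises to a double bond, and C1-C6 drops to a single bond. The ring as drawn has five atoms: S8, C7, C1, C6 and C9. C7 carries a methyl group and an isobutyl group. Both stay on C7, so the open chain has a substituted end at C7 and a methylene end at C9. As drawn, from left to right, this step is a cheletropic loss of sulfur dioxide from a 3-sulfolene to a diene.

The saddle point and the minima on both sides were optimised at B3LYP-D3(BJ)/def2-SVP, and every other level here is a single point on those geometries. That leaves three things to pin down. How high is the saddle point above the reactant? How far does that number differ from one level to the next? And what is the energy of the separated products against the reactant at each level? Unless something else is named, an energy here is an electronic energy at B3LYP-D3(BJ)/def2-SVP in the gas phase, and a barrier is counted from the reactant at its lowest located minimum.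

Shifts before barriers, that is the order I want to remember. Start with the level that keeps the basis set of the geometry's own level. Going from B3LYP-D3(BJ)/def2-SVP to B3LYP/def2-SVP//B3LYP-D3(BJ)/def2-SVP, in electronic energy in the gas phase, lowers the barrier, counted from the reactant at its lowest located minimum, by 1.3 kcal/mol. Then come the two levels that share one functional and differ in basis set. Going from B3LYP-D3(BJ)/def2-SVP to M06-2X/6-311+G(d,p)//B3LYP-D3(BJ)/def2-SVP, in electronic energy in the gas phase, raises the barrier, counted from the reactant at its lowest located minimum, by 7.0 kcal/mol. For the second basis set of that pair, going from B3LYP-D3(BJ)/def2-SVP to M06-2X/def2-TZVP//B3LYP-D3(BJ)/def2-SVP, in electronic energy in the gas phase, raises the barrier, counted from the reactant at its lowest located minimum, by 9.5 kcal/mol. Closing the round is a further functional on that same basis set: going from B3LYP-D3(BJ)/def2-SVP to ωB97X-D/def2-TZVP//B3LYP-D3(BJ)/def2-SVP, in electronic energy in the gas phase, raises the barrier, counted from the reactant at its lowest located minimum, by 10.3 kcal/mol.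

Now the barriers themselves, in the same order, with the geometry's own level at the head. The opening figure is a barrier of 23.9 kcal/mol in electronic energy above the reactant at its lowest located minimum at B3LYP-D3(BJ)/def2-SVP in the gas phase. Next in the order comes a barrier of 22.6 kcal/mol in electronic energy above the reactant at its lowest located minimum at B3LYP/def2-SVP//B3LYP-D3(BJ)/def2-SVP in the gas phase. For the pair sharing one functional, the first entry is a barrier of 30.9 kcal/mol in electronic energy above the reactant at its lowest located minimum at M06-2X/6-311+G(d,p)//B3LYP-D3(BJ)/def2-SVP in the gas phase. The second entry of that pair is a barrier of 33.4 kcal/mol in electronic energy above the reactant at its lowest located minimum at M06-2X/def2-TZVP//B3LYP-D3(BJ)/def2-SVP in the gas phase. Closing the order stands a barrier of 34.2 kcal/mol in electronic energy above the reactant at its lowest located minimum at ωB97X-D/def2-TZVP//B3LYP-D3(BJ)/def2-SVP in the gas phase.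

Now the other side of the step: the diene and sulfur dioxide against the reactant, in the same order again. The opening figure here is a reaction energy of 9.5 kcal/mol in electronic energy between the separate, relaxed molecules of the two sides at B3LYP-D3(BJ)/def2-SVP in the gas phase. Next comes a reaction energy of -1.1 kcal/mol in electronic energy between the separate, relaxed molecules of the two sides at B3LYP/def2-SVP//B3LYP-D3(BJ)/def2-SVP in the gas phase. The pair sharing one functional starts with a reaction energy of 14.3 kcal/mol in electronic energy between the separate, relaxed molecules of the two sides at M06-2X/6-311+G(d,p)//B3LYP-D3(BJ)/def2-SVP in the gas phase. Its second entry is a reaction energy of 15.5 kcal/mol in electronic energy between the separate, relaxed molecules of the two sides at M06-2X/def2-TZVP//B3LYP-D3(BJ)/def2-SVP in the gas phase. The round closes with a reaction energy of 13.6 kcal/mol in electronic energy between the separate, relaxed molecules of the two sides at ωB97X-D/def2-TZVP//B3LYP-D3(BJ)/def2-SVP in the gas phase.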